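`C[C@H:2]1[CH:7]=[C:5](Cl)[CH2:1][O:4][C:6]1=O`

The bonds to be broken are C2-C6 and C1-O4, and the double bonds to be made lie along C2-C7, C5-C1 and O4-C6, between atoms already linked in the reactant: `C[C@H:2]1[CH:7]=[C:5](Cl)[CH2:1][O:4][C:6]1=O>>C/[CH:2]=[CH:7]\[C:5](Cl)=[CH2:1].O=[C:6]=[O:4]`. The step drawn here, read from left to right, is a retro-hetero-Diels-Alder loss of carbon dioxide from a 3,6-dihydro-2-pyranone to a diene. The reactant `C[C@H:2]1[CH:7]=[C:5](Cl)[CH2:1][O:4][C:6]1=O` is a six-membered cyclic ester. Its ring runs from the carbonyl carbon C6 through the ring oxygen O4 to the methylene carbon C1, on to the chlorine-bearing carbon C5, across the ring double bond to C7, which carries one hydrogen, and then to C2, which is bonded to C6. C2 is the one stereocentre of the reactant and bears a methyl group and one hydrogen. C6 carries the carbonyl oxygen, an unlabelled atom that stays on C6 in the product. C5 bears the chlorine atom and stands next to both C1 and C7. Of the atoms at the two breaking bonds, C2 carries the methyl group, C6 the carbonyl oxygen, C1 two hydrogens, and O4 nothing beyond its two ring bonds. The C2-C6 bond breaks, and the C1-O4 bond breaks. In the same step C2-C7 rises to a double bond, C5-C1 rises to a double bond and O4-C6 rises to a double bond, while C7-C5 drops to a single bond. One molecule goes in and two come out, and every atom of the reactant is found in one of the two products. The small product is carbon dioxide, `O=[C:6]=[O:4]`, made up of C6, O4 and the carbonyl oxygen. The labelled carbons C2, C7, C5 and C1 make up the chain of the diene `C/[CH:2]=[CH:7]\[C:5](Cl)=[CH2:1]`. In this diene C1 is the terminal methylene carbon, the chlorine atom stays on C5, and the methyl group stays on C2 at the other end of the chain. C2 is a stereocentre in the reactant and an alkene carbon in the product, and its double bond to C7 is drawn with the methyl group and C5 cis to each other. At B3LYP-D3(BJ)/def2-SVP in the gas phase: electronic energies, counted from the minimum at the reactant end of the path; a bond's progress is the share made of its change in Wiberg bond order between the path's two ends. 47.2 kcal/mol up to the saddle point, -2.4 kcal/mol from end to end of the path. The saddle point has C2-C6 at 1.80 Å (bond order 0.58) and C1-O4 at 2.15 Å (bond order 0.31). At the saddle point the two breaking bonds have come 53% of their way on the mean; its class, 409 steps computed alike, has a median of 53%, with eight of ten from 50% to 56%: this step lies inside that span. Cut in two at their median reaction energy, -0.4 kcal/mol, these steps stand so: the half with the lower reaction energies has its saddle points at a median of 53%, the other half at 54%: within a point of each other: in this class the two halves do not part; this step is of the half with the lower reaction energies. Its class beside two others computed alike, in the order of their median reaction energies; each gives that median and the median of how far the bonds have come at the saddle points: 258 steps of the kind a 1,3-dipolar cycloaddition of an azomethine ylide to an alkene: -43.0 kcal/mol, 27%; 165 steps of the kind a hetero-Diels-Alder reaction of a heterodiene with an alkene: -29.0 kcal/mol, 35%; this step's own class, 409 steps: -0.4 kcal/mol, 53%. Of every 100 steps of this step's class 0 have the bond in C2-C6's place further along at the saddle point, 100 the one in C1-O4's place, and in 0 the two are level or no call can be made; in this step C1-O4 is the further along. A next step of this step's class has 3 points to allow for around the class's median: eight of ten or more of its steps keep within that.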